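`C/[N:3]=[CH:8]/[CH:9]=[CH:6]\[O:1][C:5](=O)c1cccc([N+](=O)[O-])c1`

Notes on this step, starting at the reacting atoms. N3 carries a methyl group and is double-bonded to C8, which makes it an imine nitrogen. C5 is a carbonyl carbon bearing an aryl ring with a nitro group meta to it, and it is singly bonded to O1 as part of an ester.

The step as drawn: `C/[N:3]=[CH:8]/[CH:9]=[CH:6]\[O:1][C:5](=O)c1cccc([N+](=O)[O-])c1>>C[N:3](/[CH:8]=[CH:9]\[CH:6]=[O:1])[C:5](=O)c1cccc([N+](=O)[O-])c1`.

The step drawn here, read from left to right, is a 1,5-shift of an acyl group from oxygen to nitrogen.

The left side is one open-chain molecule, with an enol ester at one end and a methyl imine at the other. O1 sits on C6, and the chain from O1 to N3 runs through C6, C9 and C8, five atoms counting both ends, with C9-C6 and N3-C8 as its two double bonds and a single bond between C8 and C9. The right side is also one open-chain molecule, an isomer of the left one: a tertiary amide whose nitrogen N3 bears the methyl group, the acyl carbon C5 and C8, with an aldehyde at the other end of the chain, where C6 and O1 form the carbonyl.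

N3-C5 is the new bond, and O1-C5 is lost. In the same step C8-C9 rises to a double bond, C6-O1 rises to a double bond, N3-C8 drops to a single bond and C9-C6 drops to a single bond. No formal charge stands on any of the reacting atoms on either side.

A single level serves throughout, B3LYP-D3(BJ)/def2-SVP in the gas phase, for geometries and harmonic frequencies too; both reaction energies are taken between the reactant and the product, each at its lowest located minimum, the reactant side's energy being taken off the product side's; the class is one in which one molecule becomes another; 298.15 K, every species an ideal gas at 1 atm. A correction of +1.0 kcal/mol leads from this step's reaction energy of -4.7 kcal/mol in electronic energy to -3.7 kcal/mol in free energy. The entropy term alone comes to +0.8 kcal/mol: as many molecules leave as entered, and what changes is mostly vibration; the remaining +0.2 kcal/mol of the correction comes from zero-point energy and thermal enthalpy. Whatever the class, over 14,077 computed steps in which one molecule becomes another, the largest with 26 non-hydrogen atoms, the correction has a median of 0.0 kcal/mol, and four in five lie between -1.7 kcal/mol and +2.8 kcal/mol; where no class is known, nothing is added to the electronic reaction energy; keep a margin of 2.8 kcal/mol. Counting this class alone, 156 steps give a median correction of +1.4 kcal/mol, four in five between +0.5 kcal/mol and +2.4 kcal/mol; the step told here stands inside that range. On a further step of the class the estimate of the reaction energy in free energy is its electronic reaction energy plus 1.4 kcal/mol, give or take 1.0 kcal/mol (how far that range reaches from its median); a margin here is on the correction alone, not on the reaction energy's own accuracy. This step by the coarser rule: -4.7 kcal/mol unchanged, against -3.7 kcal/mol from the calculation, a gap of 1.0 kcal/mol, inside that rule's margin of 2.8 kcal/mol. The class's rule, worked likewise: -4.7 kcal/mol plus 1.4 kcal/mol gives -3.3 kcal/mol, 0.4 kcal/mol from the computed -3.7 kcal/mol, inside the class's margin of 1.0 kcal/mol; the nearer estimate is the class's.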